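Question: follow the step `c1ccc(O[CH2:2][C:7][Cl:6])cc1>>c1ccc(O/[CH:2]=[CH:7]/[Cl:6])cc1` along its path from the reactant end to the product end, and state where the transition state lies and how high the barrier is.

Start with the groups on the reacting atoms. C2 carries the phenoxy group through its oxygen, an unnamed hydrogen and H2, and it is bonded to C7. C7, the neighbour of C2, carries Cl6 and, as drawn, has only two bonds: one to C2 and one to Cl6. The six-membered ring of the phenyl group and the oxygen that links it to C2 are drawn alike on both sides of the arrow. On the right-hand side, C7 carries Cl6 and the former H2, C2 carries the phenoxy group and the unnamed hydrogen, and a double bond joins C2 and C7. Counted by neighbours, C2 goes from four to three and C7 from two to three.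

Reading the two sides against each other gives the bonds that change. H2-C7 forms. H2-C2 breaks. C2-C7 rises to a double bond. H2 thus moves between two neighbouring carbons, while the chlorine and the oxygen stay on the atoms that carry them.

As drawn, from left to right, this step is a 1,2-shift of hydrogen in a singlet carbene.

Two conventions apply to the rest of this answer. The level is B3LYP-D3(BJ)/def2-SVP in the gas phase and the energies are given in electronic energy, unless something else is named; a barrier is counted from the minimum at the reactant end of the path. Bond orders are Wiberg bond orders in the IAO basis.

Along the path, the atoms to watch are H2 and the two carbons between which it moves, C2 and C7. At 23% of the stretch of the path in which the bonds change the electronic energy at B3LYP-D3(BJ)/def2-SVP in the gas phase is 6.7 kcal/mol above the minimum at the reactant end of the path, with H2-C7 at 1.77 Å (bond order 0.14), H2-C2 at 1.15 Å (0.77).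

Where does the transition state lie? The transition state lies at 50% of the stretch of the path in which the bonds change.

How high is the barrier at that point? The calculation gives a barrier in electronic energy above the minimum at the reactant end of the path at B3LYP-D3(BJ)/def2-SVP in the gas phase that comes to 9.5 kcal/mol. Beside it stands a barrier in electronic energy above the minimum at the reactant end of the path at ωB97M-V/def2-TZVP//B3LYP-D3(BJ)/def2-SVP in the gas phase that comes to 10.4 kcal/mol.

How much of their change in bond order have H2-C7 and H2-C2 made at the transition state? The two forming and breaking bonds have made 38% of their change in bond order at the transition state, on average: by that measure (under 40% early, over 60% late) it is early; where it lies on the way, in per cent of the stretch, is another measure. The path has a single stage.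

What do H2-C7 and H2-C2 look like on the product side of the transition state? At 98% of the stretch of the path in which the bonds change the electronic energy at B3LYP-D3(BJ)/def2-SVP in the gas phase is 19.1 kcal/mol below the minimum at the reactant end of the path, with H2-C7 at 1.14 Å (bond order 0.88), H2-C2 at 1.78 Å (0.05).

At 98% of that stretch the path is not yet at its end: the energy there lies 42.8 kcal/mol above the minimum at the product end of the path. The whole step has a reaction energy in electronic energy between the minima at the two ends of the path at B3LYP-D3(BJ)/def2-SVP in the gas phase that comes to -61.9 kcal/mol.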